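Let us start with what the drawing tells us. The reactant is `C/C=C(\O)NC(=O)O`, and with labels on the reacting atoms it is `C/[CH:4]=[C:3](\O)N[C:7](O)=[O:5]`. C4 is an alkene carbon that carries a methyl group and one hydrogen. Its partner C3 carries a hydroxyl group and the nitrogen. That same nitrogen is bonded to C7, and C7 holds a hydroxyl group of its own as well as the doubly bonded oxygen O5. So the two double bonds of the molecule are linked through one nitrogen atom.

Now the product, `C[CH:4]1[O:5][C:7]2(O)N[C:3]21O`. C7-C3 forms and C4-O5 forms, both in the same step. C3-C4 drops to a single bond, and C7-O5 drops to a single bond as well. In the drawn product we find a three-membered ring made of the nitrogen and two carbons, fused to a four-membered ring that contains the oxygen. At the saddle point the reacting atoms C3, C4, O5 and C7 form a ring of four atoms.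

Before any energy goes on the board we fix our convention: energies are given in electronic energy at B3LYP-D3(BJ)/def2-SVP in the gas phase, unless something else is named, and a barrier is counted from the minimum at the reactant end of the path. The saddle point and the minima on both sides of it were optimised at that level, and each of the other levels is a single point on those geometries.

What we want to know is this. How much does the barrier of this step move when we change the level? Which way does each change take it? And how high is the barrier in each case?

We take the shifts before the barriers, and we begin by switching off the dispersion correction while keeping everything else: at B3LYP-D3(BJ)/def2-SVP, in electronic energy, the D3(BJ) dispersion term moves the barrier, counted from the minimum at the reactant end of the path, by 0.5 kcal/mol, which counts as about the same. Next we go to another level, one with a different name for both parts: set against B3LYP-D3(BJ)/def2-SVP, M06-2X/def2-TZVP//B3LYP-D3(BJ)/def2-SVP lowers the barrier, counted from the minimum at the reactant end of the path, by 1.6 kcal/mol, both in electronic energy in the gas phase. The last level on our board is treated the same way: set against B3LYP-D3(BJ)/def2-SVP, ωB97M-V/def2-TZVP//B3LYP-D3(BJ)/def2-SVP lowers the barrier, counted from the minimum at the reactant end of the path, by 4.0 kcal/mol, both in electronic energy in the gas phase.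

Now the barriers themselves, in the same order. For the geometry's own level we write down a barrier of 96.6 kcal/mol in electronic energy above the minimum at the reactant end of the path at B3LYP-D3(BJ)/def2-SVP in the gas phase. Beside it goes a barrier of 97.2 kcal/mol in electronic energy above the minimum at the reactant end of the path at B3LYP/def2-SVP//B3LYP-D3(BJ)/def2-SVP in the gas phase. The third entry is a barrier of 95.1 kcal/mol in electronic energy above the minimum at the reactant end of the path at M06-2X/def2-TZVP//B3LYP-D3(BJ)/def2-SVP in the gas phase. The fourth entry is a barrier of 92.7 kcal/mol in electronic energy above the minimum at the reactant end of the path at ωB97M-V/def2-TZVP//B3LYP-D3(BJ)/def2-SVP in the gas phase.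

The reaction energies get a corner of the board of their own. In the calculation the step comes with a 62.2 kcal/mol reaction energy in electronic energy between the minima at the two ends of the path at B3LYP-D3(BJ)/def2-SVP in the gas phase. Under it we write a 62.1 kcal/mol reaction energy in electronic energy between the minima at the two ends of the path at B3LYP/def2-SVP//B3LYP-D3(BJ)/def2-SVP in the gas phase. Then comes a 54.5 kcal/mol reaction energy in electronic energy between the minima at the two ends of the path at M06-2X/def2-TZVP//B3LYP-D3(BJ)/def2-SVP in the gas phase. The final line is a 54.4 kcal/mol reaction energy in electronic energy between the minima at the two ends of the path at ωB97M-V/def2-TZVP//B3LYP-D3(BJ)/def2-SVP in the gas phase.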